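`C[c:3]1[n:7][n:1][cH:8][n:2][n:9]1.CC(=O)N[C:10](C)=[CH2:6]`

Which bonds change when these two molecules become one?

Start with the groups at the atoms that react: in the ring, C3 carries a methyl group and C8 a hydrogen, while on the alkene C10 carries a methyl group and an acetamide nitrogen and C6 is a methylene end: `C[c:3]1[n:7][n:1][cH:8][n:2][n:9]1.CC(=O)N[C:10](C)=[CH2:6]>>CC(=O)N[C@@:10]1(C)[C@:3]2(C)[N:7]=[N:1][C@@H:8]([N:2]=[N:9]2)[CH2:6]1`.

The step drawn here, read from left to right, is a Diels-Alder reaction of an azine with an alkene or allene.

The azine is a single six-membered ring of four nitrogens and two carbons. Its nitrogens stand in two bonded pairs, N7 with N1 and N2 with N9. The alkene partner is an acetamide whose nitrogen sits on the inner carbon of a terminal double bond, C10-C6. The product is one bicyclic molecule, with C3 and C8 as bridgeheads joined by three bridges of two atoms each: N7 and N1, N9 and N2, C10 and C6.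

Two bonds form: C3-C10 forms between the two methyl-bearing carbons, and C8-C6 forms between the ring's hydrogen-bearing carbon and the methylene end. C10-C6 drops to a single bond. N7-N1 and N9-N2 each rise to a double bond, and C3-N7, C3-N9, N2-C8 and N1-C8 drop to single bonds. The product is drawn with a defined configuration at C3, C8 and C10.

In this class two molecules become one; a single level serves throughout, B3LYP-D3(BJ)/def2-SVP in the gas phase, for geometries and harmonic frequencies too; the two reaction energies told here are taken between the separate, relaxed molecules of the two sides, as the product side's energy less the reactant side's; free energies are for ideal gases at 298.15 K, each species at 1 atm. For this step the calculation gives a reaction energy of -17.8 kcal/mol in electronic energy and of 2.1 kcal/mol in free energy: its correction is +19.9 kcal/mol. +17.2 kcal/mol is the entropy term by itself: two freely moving molecules have become one, which trades translation and rotation for vibration; beside the entropy term stands +2.7 kcal/mol of zero-point energy and thermal enthalpy. For the 22,021 computed steps of whatever class in which two molecules become one, the largest with 28 non-hydrogen atoms, the correction has a median of +18.1 kcal/mol, and four in five lie between +16.1 kcal/mol and +19.7 kcal/mol; where no class is known, add 18.1 kcal/mol to the electronic reaction energy and keep a margin of 2.0 kcal/mol. That margin comes from the classes counted, most of them cycloadditions, and does not hold for every class: many steps that join two molecules add only about 15 kcal/mol. +18.7 kcal/mol is the median correction of 586 counted steps of this one class; four in five of them lie from +17.4 kcal/mol to +20.2 kcal/mol; the step told here stands inside that range. Knowing the class sharpens the estimate: add 18.7 kcal/mol to the electronic reaction energy of a further step to reach the one in free energy, margin 1.5 kcal/mol (how far that range reaches from its median); a margin here is on the correction alone, not on the reaction energy's own accuracy. Worked on this step, the rule by the count of molecules gives 0.3 kcal/mol; computed: 2.1 kcal/mol; 1.8 kcal/mol apart, inside the count's margin of 2.0 kcal/mol. By the class's rule the estimate is -17.8 kcal/mol plus 18.7 kcal/mol, or 0.9 kcal/mol: a gap of 1.2 kcal/mol to the computed 2.1 kcal/mol, inside that rule's margin of 1.5 kcal/mol; on this step the class's rule is the closer of the two. On the same geometries the more reliable ωB97M-V/def2-TZVP gives this step an electronic reaction energy of -22.8 kcal/mol. In free energy that makes -2.9 kcal/mol, which is downhill, not uphill.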